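`CS(=O)(=O)[N:6]=[N+:9]=[N-:5].CO/[CH:4]=[CH:7]/C=O`

The bonds to be made are N6-C4 and N5-C7, in the reaction `CS(=O)(=O)[N:6]=[N+:9]=[N-:5].CO/[CH:4]=[CH:7]/C=O>>CO[C@H:4]1[N:6](S(C)(=O)=O)[N:9]=[N:5][C@@H:7]1C=O`. C4-C7 drops to a single bond, N6-N9 drops to a single bond as well, and no bond is drawn as broken. The step drawn here, read from left to right, is a 1,3-dipolar cycloaddition of an azide to an alkene. Partner A is `CS(=O)(=O)[N:6]=[N+:9]=[N-:5]`, which bears N5, N6 and N9, and partner B is `CO/[CH:4]=[CH:7]/C=O`, which bears C4 and C7. On the azide chain, the methanesulfonyl group sits on N6, while N5, at the other end of the chain, carries no substituent. On the alkene, the methoxy group sits on C4 and the aldehyde group on C7. The two new bonds join the ends of the chain to the ends of the double bond, so a five-membered ring closes, made of C4, N6, N9, N5 and C7.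

Several questions stand open. How long are the two new bonds at the transition state, and how far has each come? Where between the two ends of the path does that point lie? Which partner gives up electrons, and what does it cost to bend each partner into shape? How high is the barrier, and where does the step end?

In what follows, by bond order is meant the Wiberg bond order in the IAO basis, by charge the IAO charge, at B3LYP-D3(BJ)/def2-SVP. The optimised saddle point, with a single imaginary frequency of 333i cm-1, has N6-C4 at 2.07 Å and N5-C7 at 2.14 Å at the transition state. The end of the path has N6-C4 at 1.48 Å at the product end of the path and N5-C7 at 1.50 Å. At the saddle point the calculation finds an N6-C4 bond order of 0.34 at the transition state and an N5-C7 bond order of 0.38. The same saddle point has a C4-C7 bond order of 1.31 and an N6-N9 bond order of 1.33. On average the two forming bonds stand at 38% of their change in bond order, and this is an early transition state. The path runs in one stage, with a synchronicity of 0.96 at the transition state.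

Charge moves between the partners at this point: partner B has given up 0.14 e of charge at the transition state, and partner A has taken up 0.14 e of charge at the transition state. For the energies, unless something else is named, barriers are counted from the separated molecules and given in electronic energy, in the gas phase, at ωB97M-V/def2-TZVP//B3LYP-D3(BJ)/def2-SVP. The frontier orbitals of the separated partners offer a measure of the two directions of electron flow: the gap from the HOMO of partner B to the LUMO of partner A at B3LYP-D3(BJ)/def2-SVP, 4.6 eV, is smaller than the gap from the HOMO of partner A to the LUMO of partner B at B3LYP-D3(BJ)/def2-SVP, 6.8 eV. As for the price of bending, in the calculation the electronic distortion energy of partner B at B3LYP-D3(BJ)/def2-SVP in the gas phase, 10.6 kcal/mol, is smaller than that of partner A, 30.5 kcal/mol. Once distorted, the partners meet with an electronic interaction energy of -32.5 kcal/mol between the two distorted partners at the transition state at B3LYP-D3(BJ)/def2-SVP in the gas phase. For the whole step, the calculation gives a 16.5 kcal/mol barrier at ωB97M-V/def2-TZVP//B3LYP-D3(BJ)/def2-SVP in the gas phase, in electronic energy, above the separated molecules. Beyond the saddle point, the step ends with a -22.4 kcal/mol reaction energy at ωB97M-V/def2-TZVP//B3LYP-D3(BJ)/def2-SVP in the gas phase, in electronic energy, between the separate, relaxed molecules of the two sides.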